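Look at the reactant `C#C[C@@H:3]([CH3:2])[CH2:1][C:8]#[N:5]` and ask what sits on the reacting atoms. C3 is the branching carbon. It carries an ethynyl group, the methyl carbon C2 with its hydrogen H2, and the methylene carbon C1. C1 in turn is joined to the cyano carbon C8, and C8 to the nitrogen N5. Count round from H2 through C2, C3, C1 and C8 to N5 and you have six atoms, the ring of the transition state.

Which bonds must change to reach `C#C[CH:3]=[CH2:2]` and `[CH2:1]=[C:8]=[NH:5]`? N5-H2 forms. C2-H2 breaks. C3-C1 breaks, and that splits the molecule into two. C2-C3 rises to a double bond, and C1-C8 rises to a double bond as well. C8-N5 goes from the triple bond of the cyano group to the double bond drawn in the second product.

What would you expect from the structures alone? A forecaster who saw only the structures pictured one closed loop of electrons round the six atoms, and it reasoned that the path would therefore run through a single saddle. The forecaster reasoned that the ethynyl group on C3 would conjugate with the growing double bond, so that the carbon-carbon cleavage should cost less than in a plain alkyl chain. The forecaster judged the nitrile nitrogen a reluctant taker of hydrogen, and it expected the hydrogen shift to be the expensive part. The forecaster argued that the hydrogen shift would have to be advanced before nitrogen could accept H2, so it expected C2-H2 to change before C3-C1. The forecaster thought that the barrier should lie where thermal cleavages of this type in unactivated hydrocarbons lie, trimmed by the ethynyl group. The transition state was expected to lie midway between the two ends.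

Now walk the path. Two conventions come before the numbers. For the energies, barriers are counted from the minimum at the reactant end of the path; unless something else is named they are given in electronic energy, in the gas phase, at B3LYP-D3(BJ)/def2-SVP. For the bonds, by bond order is meant the Wiberg bond order in the IAO basis, by charge the IAO charge.

Where do the three bonds to be made and broken stand at the start of the stretch? The calculation gives that at 3% of the stretch of the path in which the bonds change the electronic energy at B3LYP-D3(BJ)/def2-SVP in the gas phase is 20.3 kcal/mol above the minimum at the reactant end of the path, with N5-H2 at 1.99 Å (bond order 0.03), C2-H2 at 1.09 Å (0.92), C3-C1 at 1.75 Å (0.87).

Next, go to the top of the profile and look at H2 between its two partners, C2 and N5, and at the gap between C3 and C1. There the calculation gives that at 68% of that stretch the energy is 60.5 kcal/mol, with N5-H2 at 1.28 Å (bond order 0.45), C2-H2 at 1.40 Å (0.41), C3-C1 at 2.47 Å (0.29).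

How high is the top? The calculation gives a 60.5 kcal/mol barrier in electronic energy above the minimum at the reactant end of the path at B3LYP-D3(BJ)/def2-SVP in the gas phase. With single-point energies on the same geometries it gives a 70.1 kcal/mol barrier in electronic energy above the minimum at the reactant end of the path at ωB97M-V/def2-TZVP//B3LYP-D3(BJ)/def2-SVP in the gas phase. On the height, the blind forecast of 58.0 kcal/mol for the barrier in electronic energy above the minimum at the reactant end of the path at B3LYP-D3(BJ)/def2-SVP in the gas phase came out 2.5 kcal/mol too low.

Where on the way does the top lie? On that question, the blind forecast that the transition state would be central holds: judged by how far the bond changes have come, the transition state is central.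

How does the path run as a whole? Here the forecast that the path would run in one stage holds: along the path the bonds change in one stage.

And the sequence of the two breaking bonds? On the sequence, the forecast that C2-H2 would change before C3-C1 along the path has the numbers leaning against it: they put C3-C1 ahead, though not by enough on every measure for a firm call.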